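`COc1cccc([C@:5]2(C(F)(F)F)[CH2:8][C:7](=O)[O:3]2)c1`

Start with what is drawn. C5 carries the trifluoromethyl group and the methoxy-bearing aryl ring, and it is also bonded to the ring oxygen O3 and to the methylene carbon C8. C8 is joined to the carbonyl carbon C7, and C7 is bonded to O3. The ring as drawn has four members.

Drawn out, the reaction is `COc1cccc([C@:5]2(C(F)(F)F)[CH2:8][C:7](=O)[O:3]2)c1>>COc1cccc([C:5](C(F)(F)F)=[O:3])c1.O=[C:7]=[CH2:8]`. The step drawn here, read from left to right, is a [2+2] cycloreversion of a beta-lactone to a ketene and a carbonyl compound. Two bonds break, C8-C5 and O3-C7. C5-O3 rises to a double bond, and C8-C7 rises to a double bond.

From the structures one would expect C8-C5 to give way ahead of O3-C7. The forecaster reasoned that breaking C8-C5 would leave an enolate at C8 stabilized by the C7 carbonyl and a cation at C5 stabilized by O3 and the aryl ring. It thought the trifluoromethyl group would pull against this and still be outweighed. Breaking O3-C7 would instead leave an alkoxide at O3 and an acylium-like C7. The forecaster judged that outcome clearly worse. The second bond should give way only after the first was largely gone, so the path should run in two stages around one transition state. That transition state should sit about midway along the path. The forecaster reasoned that the loss of a strong carbon-carbon bond and the making of a ketene would keep the barrier up, and that the aryl ring and O3 would lower it somewhat.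

The level is B3LYP-D3(BJ)/def2-SVP in the gas phase and the energies are given in electronic energy, unless something else is named; a barrier is counted from the minimum at the reactant end of the path. By bond order is meant the Wiberg bond order in the IAO basis.

On C8-C5 and O3-C7, 2% into the stretch of the path in which the bonds change, the electronic energy at B3LYP-D3(BJ)/def2-SVP in the gas phase stands at 16.9 kcal/mol above the minimum at the reactant end of the path; C8-C5 is 1.61 Å long (bond order 0.93), O3-C7 is 1.40 Å long (0.96).

Where does the transition state lie? The transition state lies at 62% of the stretch of the path in which the bonds change. The blind forecast that the transition state would be central does not hold: judged by how far the bond changes have come, the transition state is late.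

How high is the climb to it? The calculation gives a 52.3 kcal/mol barrier in electronic energy above the minimum at the reactant end of the path at B3LYP-D3(BJ)/def2-SVP in the gas phase. Beside it stands a 59.7 kcal/mol barrier in electronic energy above the minimum at the reactant end of the path at ωB97M-V/def2-TZVP//B3LYP-D3(BJ)/def2-SVP in the gas phase. The blind forecast of 39.0 kcal/mol for the barrier in electronic energy above the minimum at the reactant end of the path at B3LYP-D3(BJ)/def2-SVP in the gas phase came out 13.3 kcal/mol too low.

Do C8-C5 and O3-C7 change together or one after the other? C8-C5 reaches half of its change at 50% of the stretch of the path in which the bonds change, and O3-C7 reaches half of its change at 61% of that stretch. The blind forecast that C8-C5 would change before O3-C7 along the path has the numbers leaning for it: they put C8-C5 ahead, though not by enough on every measure for a firm call. On the shape of the path, the forecast that the path would run in two stages does not hold: along the path the bonds change in one stage.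

Return now to C8-C5 and O3-C7: 96% into the stretch of the path in which the bonds change, the electronic energy at B3LYP-D3(BJ)/def2-SVP in the gas phase stands at 38.7 kcal/mol above the minimum at the reactant end of the path; C8-C5 is 2.61 Å long (bond order 0.05), O3-C7 is 2.19 Å long (0.08). At 96% of that stretch the path is not yet at its end: the energy there lies 14.9 kcal/mol above the minimum at the product end of the path. For the step as a whole the calculation finds a 23.8 kcal/mol reaction energy in electronic energy between the minima at the two ends of the path at B3LYP-D3(BJ)/def2-SVP in the gas phase.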